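For the step `Cc1ccc(-[c:4]2[n:2][s:7][c:8](=O)[o:3]2)cc1>>Cc1ccc([C:4]#[N+:2][S-:7])cc1.O=[C:8]=[O:3]`, which bonds are broken and made, what sits at the reacting atoms, and what barrier does the step carry?

The step drawn here, read from left to right, is a loss of carbon dioxide from a 1,3,4-oxathiazol-2-one to a nitrile sulfide.

Two bonds have to break, C4-O3 and S7-C8, and no bond forms between atoms that are apart in the reactant. C8-O3 rises to a double bond, and C4-N2 rises to a triple bond as drawn. The reactant `Cc1ccc(-[c:4]2[n:2][s:7][c:8](=O)[o:3]2)cc1` holds a five-membered heterocycle, drawn aromatic, and its atoms run C4, N2, S7, C8, O3 around the ring. Outside the ring, C4 carries a phenyl group with a methyl group in the para position, and C8 carries a carbonyl oxygen. N2 and S7 carry no substituent. O3 is the ring atom that links C4 to C8, and S7 is the ring atom that links N2 to C8. Both bonds that break are ring bonds, and they stand on either side of the C8-O3 unit. Cutting them opens the ring and divides the molecule into two fragments: one holds C4, N2 and S7 with the aryl group, and the other holds C8, O3 and the carbonyl oxygen. The methyl-bearing benzene ring and the nitrogen-sulfur bond stay as drawn. In the product `Cc1ccc([C:4]#[N+:2][S-:7])cc1`, C4 bears the aryl group and a triple bond to N2, N2 bears a positive formal charge, and S7 is a terminal atom with a negative formal charge. In the product `O=[C:8]=[O:3]`, C8 bears two double bonds to oxygen.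

Electronic energies in the gas phase, barriers from the reactant at its lowest located minimum; both levels on geometries from B3LYP-D3(BJ)/def2-SVP.

+1.1 kcal/mol: by so much this step's barrier moves from M06-2X/def2-TZVP, 40.0 kcal/mol, to ωB97M-V/def2-TZVP, 41.1 kcal/mol.

Among the 170 steps of its class computed alike the median move is +1.1 kcal/mol; between +0.7 kcal/mol and +1.2 kcal/mol lie eight of ten: this step lies inside that span.

What to allow for on a next step of this class computed alike: 0.4 kcal/mol around the barrier at M06-2X/def2-TZVP with the class's median added, as in eight of ten or more of these steps.

On this step itself 40.0 kcal/mol with the median added gives 41.1 kcal/mol, 0.0 kcal/mol from the 41.1 kcal/mol at ωB97M-V/def2-TZVP: within that allowance; taken as it is, the barrier at M06-2X/def2-TZVP misses that at ωB97M-V/def2-TZVP by 1.1 kcal/mol; this step is itself among the 170 steps counted.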